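What is the barrier of this step, and which bonds change as the molecule crosses it?

Let us begin with what sits on and next to the reacting atoms in the drawing: `C=CC(=O)[C@@H]1C[C@H:2]2[N:5]=[N:1][C@@H:7]1[CH:9]=[N:3]2>>C=CC(=O)[C@@H]1C[CH:2]=[N:3][CH:9]=[CH:7]1.[N:1]#[N:5]`. As drawn, from left to right, this step is a retro-Diels-Alder loss of dinitrogen from the bicyclic adduct of an azine and an alkene.

The reactant is a bicycle with two bridgehead carbons, C2 and C7, and each of them bears one hydrogen. Three bridges of two atoms each join these bridgeheads, so the drawing holds three six-membered rings. The first bridge is a nitrogen-nitrogen double bond, with N5 on C2 and N1 on C7. Neither nitrogen carries anything else. The second bridge has C9 on C7 and N3 on C2, with a double bond between C9 and N3, and C9 bears one hydrogen. The third bridge is all carbon: a methylene group on C2 and, on C7, a ring carbon that bears one hydrogen and the only substituent of the molecule. That substituent is a ketone whose carbonyl carbon also carries a vinyl group. The ring carbon holding it is bonded directly to C7 and lies two bonds from C2.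

Now the bonds. Two bonds break, C7-N1 and N5-C2, and these are the links of the nitrogen bridge to the bridgeheads. N1-N5 rises to a triple bond, and this pair of atoms leaves as dinitrogen. In the same step, C7-C9 rises to a double bond, C2-N3 rises to a double bond, and N3-C9 drops to a single bond.

The organic product has one six-membered ring, made of five carbons and N3. C2 and C7 are no longer bridgeheads: each now bears one hydrogen and a double bond. The ketone and its vinyl group stand on the same ring carbon as in the reactant.

In this class one molecule passes through the saddle point; level, geometries and harmonic frequencies: B3LYP-D3(BJ)/def2-SVP; an ideal gas, 298.15 K, 1 atm; barriers count from the reactant at its lowest located minimum. The Gibbs free energy of activation is the electronic barrier plus the changes in zero-point energy and thermal enthalpy, plus the entropy term, which is minus the temperature times the change in entropy. The barrier goes from 7.5 kcal/mol in electronic energy to 5.4 kcal/mol in free energy: by -2.1 kcal/mol. The entropy term alone comes to -0.4 kcal/mol: a single molecule keeps its translation and nearly all its rotation on the way to the saddle point. 214 reactions counted for the class: a median correction of -2.2 kcal/mol, four in five between -2.4 kcal/mol and -1.9 kcal/mol; here it lies inside that range. A margin of 0.3 kcal/mol around the electronic barrier less 2.2 kcal/mol took in at least four in five of these reactions: keep it for a further reaction. 7.5 kcal/mol less 2.2 kcal/mol leaves 5.3 kcal/mol; computed: 5.4 kcal/mol; the gap, 0.1 kcal/mol, lies inside the margin.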